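Look at the step as drawn: `N#CC[C:3]#[N+:6][N-:9][C:4]1=[C:5]([CH3:8])CCC1>>N#CC/[CH:3]=[N:6]/[N:9]=[C:4]1/CCC[C:5]1=[CH2:8]`. Start with the groups at the reacting atoms: C8 is a methyl carbon on C5 of a five-membered ring, and C3, the carbon at the end of the dipole, carries a cyanomethyl group. As drawn, from left to right, this step is a [1,6] shift of hydrogen from a methyl group, cis to the dipole on the far carbon of the vinyl group, to the nitrile carbon of an N-vinyl nitrile imine, giving an azine. This shift is one of two rival steps of this nitrile imine, and this calculation does not show it to beat the other, ring closure to a 4H-pyrazole.

What is the molecule on the left? It is the nitrile imine, with a formal plus on N6, a formal minus on N9, and a triple bond joining C3 to N6. N9 is bonded to C4, and C4 and C5 share the ring's double bond. H8 is one of the three hydrogens on C8, and C3 carries no hydrogen at all.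

What is the molecule on the right? It is the azine, which has no formal charges. C3 bears the former H8 and is doubly bonded to N6, and C8 is a methylene end with two hydrogens.

Which bond is new? H8-C3 forms. Which bond is gone? H8-C8 breaks. What else does the drawing ask of the carbon chain between them? C8-C5 rises to a double bond, C5-C4 drops to a single bond, and C4-N9 rises to a double bond.

The geometries, the harmonic frequencies and the energies all come from one level, B3LYP-D3(BJ)/def2-SVP in the gas phase; for both reaction energies the reactant side's energy is taken off the product side's: a difference between the reactant and the product, each at its lowest located minimum; in this class one molecule becomes another; free energies are for ideal gases at 298.15 K, each species at 1 atm; the entropy term of a correction is minus that temperature times the change of entropy, so a loss of entropy gives it a plus sign. This step has an electronic reaction energy of -21.2 kcal/mol; in free energy it stands at -20.3 kcal/mol: a correction of +0.9 kcal/mol. The entropy term alone comes to +0.9 kcal/mol: as many molecules leave as entered, and what changes is mostly vibration. Whatever the class, over 17,607 computed steps in which one molecule becomes another, the largest with 26 non-hydrogen atoms, the correction has a median of +0.1 kcal/mol, and four in five lie between -1.6 kcal/mol and +3.1 kcal/mol; where no class is known, the rule by the count of molecules adds nothing to the electronic reaction energy; keep a margin of 3.0 kcal/mol. For the 99 steps counted in this class alone the correction has a median of +1.4 kcal/mol and spans +0.6 kcal/mol to +2.5 kcal/mol in four cases of five; this step lies inside that range. Knowing the class sharpens the estimate: add 1.4 kcal/mol to the electronic reaction energy of a further step to reach the one in free energy, margin 1.1 kcal/mol, and at least four in five of the counted corrections lie that near the median; the margins told here describe the correction's spread, not the reaction energy's accuracy; a class whose margin is over half of its median (1.1 kcal/mol on 1.4 kcal/mol) settles the correction's sign in four cases of five and leaves its size between +0.6 kcal/mol and +2.5 kcal/mol: the sign carries over, the amount does not. This step by the count of molecules: -21.2 kcal/mol unchanged, against -20.3 kcal/mol from the calculation, a gap of 0.9 kcal/mol, inside the count's margin of 3.0 kcal/mol. By the class's median, -21.2 kcal/mol plus 1.4 kcal/mol, the estimate for this step is -19.8 kcal/mol: a gap of 0.5 kcal/mol to the computed -20.3 kcal/mol, inside the class's margin of 1.1 kcal/mol; of the two the class's rule lands nearer.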